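In the imine `CC/[CH:8]=[N:5]/C` the carbon C8 of the double bond carries an ethyl group and one hydrogen, and the nitrogen N5 at its other end carries a methyl group and no hydrogen. In its partner `[BH3-:3][NH3+:7]`, ammonia borane, the boron B3 carries three hydrogens and a formal negative charge, and the nitrogen N7 bonded to it carries three hydrogens and a formal positive charge. The two hydrogens that change place are H3 on B3 and H7 on N7, one from each of these neighbouring atoms. The reaction as drawn is `[BH3-:3][NH3+:7].CC/[CH:8]=[N:5]/C>>[BH2:3][NH2:7].CC[CH2:8][NH:5]C`. The step drawn here, read from left to right, is a transfer of two hydrogens from an amine borane to an imine. Four bonds to hydrogen are involved. On the borane side, the B3-H3 bond breaks and the H7-N7 bond breaks. On the imine side, the H3-C8 bond forms and the H7-N5 bond forms. H3 thus passes from boron to the carbon of the imine, and H7 passes from one nitrogen to the other. With a new hydrogen at each end, C8-N5 drops to a single bond. B3 and N7 remain joined, and the ethyl group on C8 and the methyl group on N5 stay in place. New in the amine `CC[CH2:8][NH:5]C` are the bonds to H3 and H7: C8 now bears two hydrogens and the ethyl group, and N5 bears one hydrogen, the methyl group and C8. In the other product, `[BH2:3][NH2:7]`, B3 and N7 each bear two hydrogens, and both atoms are drawn neutral. The geometries come from B3LYP-D3(BJ)/def2-SVP; the barriers, electronic energies in the gas phase, count from the separated molecules. This step's barrier is 11.7 kcal/mol at B3LYP/def2-SVP and 5.6 kcal/mol at B3LYP-D3(BJ)/def2-SVP: it moves by -6.1 kcal/mol. Of its class 44 steps are computed alike: for them that move has a median of -7.4 kcal/mol, and eight of ten lie between -8.0 kcal/mol and -6.5 kcal/mol: this step lies over the upper end of that span. Add the class's median to a barrier at B3LYP/def2-SVP: in eight of ten or more of these steps the sum lay within 0.9 kcal/mol of the barrier at B3LYP-D3(BJ)/def2-SVP; on a next step of the class allow for as much. For this step the sum is 4.3 kcal/mol and the barrier at B3LYP-D3(BJ)/def2-SVP 5.6 kcal/mol: 1.3 kcal/mol apart, outside the allowance. B3LYP-D3(BJ)/def2-SVP puts this step's barrier too low: on the same geometries ωB97M-V/def2-TZVP gives 12.7 kcal/mol.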